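Seeing `CC(C)(C)[C:1]1=[CH:5][CH2:3]C[CH2:8]1>>CC(C)(C)[C:1]1=[CH:8]C[CH:3]=[CH:5]1.[H][H]`, the forecaster thought of one ring shedding two hydrogens in a single motion. The step drawn here, read from left to right, is a loss of dihydrogen from a five-membered ring (a 1,4-elimination across the ring). Reading the drawing for my own use: the ring of `CC(C)(C)[C:1]1=[CH:5][CH2:3]C[CH2:8]1` has five atoms, the tert-butyl group sits on C1, and the ring double bond joins C1 and C5. C3 is joined to C5 and carries H3, while C8 is joined to C1 and carries H8. The ring methylene between C3 and C8 keeps both its hydrogens. In the product `CC(C)(C)[C:1]1=[CH:8]C[CH:3]=[CH:5]1` the ring has two double bonds. H3-C3 and C8-H8 break, H3-H8 forms, C1-C8 and C3-C5 rise to double bonds, and C5-C1 drops to a single bond.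

The forecaster reasoned that the step should be strongly uphill in electronic energy because two carbon-hydrogen bonds would be traded for one hydrogen-hydrogen bond and one additional pi bond. The forecaster pictured a tight transition state and judged that this would push the barrier up further. The forecaster assumed only a small effect from the tert-butyl group because C1 would lose no hydrogen. It thought that this group might bring on the C1-C8 double bond sooner and might leave C8-H8 slightly longer than H3-C3. The forecaster reasoned that a product so high in energy and a tight transition state should stretch both carbon-hydrogen bonds considerably. The forecaster judged that breaking and forming should be roughly balanced, and it pictured the transition state as central.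

Now the calculation. For every energy below, barriers are counted from the minimum at the reactant end of the path; unless something else is named they are given in electronic energy, in the gas phase, at ωB97X-D/def2-TZVP//B3LYP-D3(BJ)/def2-SVP. How much does the whole step cost? The computed answer is a reaction energy of 32.2 kcal/mol in electronic energy between the minima at the two ends of the path at ωB97X-D/def2-TZVP//B3LYP-D3(BJ)/def2-SVP in the gas phase. How high is the pass between the two ends? For that climb the calculation gives a barrier of 66.5 kcal/mol in electronic energy above the minimum at the reactant end of the path at ωB97X-D/def2-TZVP//B3LYP-D3(BJ)/def2-SVP in the gas phase. The blind forecast of 61.0 kcal/mol for the barrier in electronic energy above the minimum at the reactant end of the path at ωB97X-D/def2-TZVP//B3LYP-D3(BJ)/def2-SVP in the gas phase lies 5.5 kcal/mol under the calculated value.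

Next the two carbon-hydrogen bonds, one at a time, with the stretch as the thing to watch. On the C3 side the optimised structures have H3-C3 at 1.11 Å at the reactant end of the path and H3-C3 at 1.58 Å at the transition state. The forecast of 1.45 Å for H3-C3 is 0.13 Å shorter than the calculated value. On the C8 side come C8-H8 at 1.11 Å at the reactant end of the path and C8-H8 at 1.58 Å at the transition state. The forecast of 1.48 Å for C8-H8 is 0.10 Å shorter than the calculated value and counts as a hit. Side by side, H3-C3 at the transition state, 1.58 Å, and C8-H8, 1.58 Å, are about the same. For the new bond between the hydrogens I note H3-H8 at 0.98 Å at the transition state and H3-H8 at 0.76 Å at the product end of the path.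

What about bond orders and charges? For these, the charges are IAO charges and the bond orders are of Wiberg's kind, in the IAO basis, at B3LYP-D3(BJ)/def2-SVP. The three bonds that form or break show H3-C3 with a bond order of 0.39 at the transition state, C8-H8 with a bond order of 0.39 and H3-H8 with a bond order of 0.49. In the ring, the three carbon-carbon bonds that change show C3-C5 with a bond order of 1.39, C1-C8 with a bond order of 1.36 and C5-C1 with a bond order of 1.46. Charges on the hydrogens and their carbons come in pairs. The hydrogen on C3 has H3 with a charge of 0.12 e at the reactant end of the path and H3 with a charge of 0.00 e at the transition state. Its partner on C8 has H8 with a charge of 0.12 e at the reactant end of the path and H8 with a charge of 0.01 e at the transition state. The carbons carry C3 with a charge of -0.24 e at the reactant end of the path and C3 with a charge of -0.15 e at the transition state on one side. On the other side stand C8 with a charge of -0.24 e at the reactant end of the path and C8 with a charge of -0.17 e at the transition state.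

Last question: how far along is the transition state? Along the path H3-C3 and C8-H8 change together, and H3-C3 and C8-H8 are about equally far along at the transition state. H3-C3 stands at 59% of its change in bond order at the transition state, and C8-H8 stands at 58% of its change in bond order. H3-H8 stands at 50% of its change in bond order. The three forming and breaking bonds have made 55% of their change in bond order on average, with a synchronicity of 0.95 at the transition state. The blind forecast that the transition state would be central holds: the transition state is central.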